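Question: for the step `COC(=O)C[C:7]#[N+:4][S-:6].c1coc([C:9]#[CH:5])c1>>COC(=O)C[c:7]1[n:4][s:6][cH:5][c:9]1-c1ccco1`, how high is the barrier, how long are the two forming bonds at the transition state, and does that transition state come early or late?

The forecaster thought that a linear carbon-nitrogen-sulfur dipole would add across the triple bond of a furyl alkyne to close a five-membered ring. The step drawn here, read from left to right, is a 1,3-dipolar cycloaddition of a nitrile sulfide to an alkyne. Partner A is `COC(=O)C[C:7]#[N+:4][S-:6]`, which bears N4, S6 and C7, and partner B is `[CH:5]#[C:9]c1ccco1`, which bears C5 and C9. Partner A carries its ester side chain on C7 through a methylene group. Partner B carries a furan ring on C9, and C5 is its terminal alkyne carbon. The bonds that form are C7-C9 and S6-C5. The product holds a five-membered ring with nitrogen and sulfur side by side.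

The forecaster reasoned that no bond broke in the classical sense, so it expected the barrier to come from distorting the two linear fragments toward the bent ring and from the frontier-orbital match. The forecaster judged nitrile sulfides to be high-energy, weakly stabilised dipoles with a small gap to alkyne partners. It expected a barrier clearly below that of ordinary nitrile oxide additions to alkynes. The furan should extend conjugation with the alkyne and raise its occupied orbital, and that should favour attack under control of the dipole. The ester side chain was thought to leave the electronic picture almost untouched.

For the lengths, the forecaster reasoned that the dipole carbon carried the larger frontier coefficient, so it expected the carbon-carbon contact to be the shorter one. The forecaster argued that sulfur was large and that its bond to carbon was long even when fully formed; it expected the partial bond to sulfur to be correspondingly long. The forecaster concluded that the transition state would be early, with both bonds far from their final lengths and both fragments close to linear. A strongly exothermic ring closure should go with that.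

The calculation now takes over, and energies are given in electronic energy at ωB97M-V/def2-TZVP//B3LYP-D3(BJ)/def2-SVP in the gas phase, unless something else is named, and a barrier is counted from the separated molecules. The overall step comes with a reaction energy in electronic energy between the separate, relaxed molecules of the two sides at ωB97M-V/def2-TZVP//B3LYP-D3(BJ)/def2-SVP in the gas phase that comes to -91.4 kcal/mol. For the climb to the saddle point, the calculation gives a barrier in electronic energy above the separated molecules at ωB97M-V/def2-TZVP//B3LYP-D3(BJ)/def2-SVP in the gas phase that comes to 6.8 kcal/mol. The blind forecast of 13.5 kcal/mol for the barrier in electronic energy above the separated molecules at ωB97M-V/def2-TZVP//B3LYP-D3(BJ)/def2-SVP in the gas phase was 6.7 kcal/mol too high.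

That saddle point has a single imaginary frequency of 358i cm-1, and along the path the bonds change in one stage. The optimised structure has C7-C9 at 2.42 Å at the transition state. The forecast of 2.25 Å for C7-C9 was 0.17 Å too short. The sulfur-carbon contact shows S6-C5 at 2.61 Å. The forecast of 2.55 Å for S6-C5 was 0.06 Å too short, which counts as a hit. The finished ring has C7-C9 at 1.45 Å at the product end of the path and S6-C5 at 1.72 Å.

How far have the bonds come? By bond order is meant the Wiberg bond order in the IAO basis, by charge the IAO charge, at B3LYP-D3(BJ)/def2-SVP. The forming bonds show a C7-C9 bond order of 0.20 at the transition state and an S6-C5 bond order of 0.27. The two bonds drawn as triple in the partners show a C7-N4 bond order of 2.23 and a C9-C5 bond order of 2.51. In the motion across the saddle point, of the stretching of the two forming bonds in the imaginary mode, C7-C9 makes up 73%. Charge moves as well: partner A has given up 0.10 e of charge at the transition state, and partner B has taken up 0.10 e of charge at the transition state. The computed structure has a synchronicity of 0.88 at the transition state. C7-C9 stands at 17% of its change in bond order at the transition state, and S6-C5 stands at 22% of its change in bond order. The two forming bonds have made 20% of their change in bond order on average. On the position along the path, the blind forecast that the transition state would be early holds: this is an early transition state.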